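The reactant `C[N+:1](C)(C)[N-:2][C:9](=[O:7])[c:5]1cccc(F)c1` carries three methyl groups on N1 and an acyl group on N2, and the step is drawn as `C[N+:1](C)(C)[N-:2][C:9](=[O:7])[c:5]1cccc(F)c1>>C[N:1](C)C.Fc1ccc[c:5]([N:2]=[C:9]=[O:7])c1`. As drawn, from left to right, this step is a Curtius-type rearrangement of an N-acyl aminimide, the carbon group passing from the acyl carbon to nitrogen as the tertiary amine leaves. In the reactant, N1 bears a formal positive charge and its neighbour N2 a formal negative charge. N2 is bonded to N1 and to the carbonyl carbon C9, whose oxygen is O7. C9 is also bonded to C5, a carbon of a six-membered benzene ring. A fluorine atom sits on that ring at a position meta to C5, and both ring positions next to C5 carry hydrogen. The product side holds two separate molecules, neither with a formal charge. One is trimethylamine, `C[N:1](C)C`, in which neutral N1 carries three methyl groups. The other is an aryl isocyanate, `Fc1ccc[c:5]([N:2]=[C:9]=[O:7])c1`, in which N2 stands on the ring carbon C5. In this isocyanate, C9 lies between N2 and O7 and is joined to each by a double bond. C5-N2 is the new bond between ring and nitrogen, and C9-N2 rises to a double bond. Two bonds break: C5-C9 and N2-N1. One set of geometries, optimised at B3LYP-D3(BJ)/def2-SVP, serves both levels; by reaction energy is meant the difference between the separate, relaxed molecules of the two sides; electronic energies in the gas phase are used throughout. At B3LYP/def2-SVP this step's reaction energy is -25.4 kcal/mol; at B3LYP-D3(BJ)/def2-SVP it is -17.7 kcal/mol: the reaction energy shifts by +7.7 kcal/mol. Among the 33 steps counted for this class, the shift has a median of +7.6 kcal/mol, eight of ten from +7.3 kcal/mol to +8.0 kcal/mol; this step, one of those counted, lies inside that span. As to a further step of the class, the class's rule gives that step's reaction energy at B3LYP-D3(BJ)/def2-SVP as the one at B3LYP/def2-SVP plus 7.6 kcal/mol, usually to within 0.4 kcal/mol, as far as that span reaches from the median; that margin is on the change of level alone. For this step the rule yields -25.4 kcal/mol plus 7.6 kcal/mol, that is -17.8 kcal/mol, where B3LYP-D3(BJ)/def2-SVP gives -17.7 kcal/mol; the two values lie 0.1 kcal/mol apart, inside the margin; without the median shift the two values lie 7.7 kcal/mol apart.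

How often such an estimate holds was counted on some computed cases of the class; for further cases it may hold less often.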